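Two molecules meet: `CCC(=O)[N-:7][N+:1](C)=[CH2:6]` and `CO[CH:4]=[CH2:8]`. In the one with two nitrogens, N7 carries the propionyl group and a formal negative charge, while N1 beside it carries a methyl group and a formal positive charge. C6 is a bare methylene end, double-bonded to N1. In the other molecule, C4 carries the methoxy group and C8 is a bare methylene end, the two joined by a double bond. Two new bonds must form, one from C6 and one from N7. C6-N1 drops to a single bond on each path, and C8-C4 drops to a single bond as well. The drawn product is a five-membered ring.

The fork lies in which alkene carbon goes where. One pairing is `CCC(=O)[N-:7][N+:1](C)=[CH2:6].CO[CH:4]=[CH2:8]>>CCC(=O)[N:7]1[N:1](C)[CH2:6][CH2:8][C@H:4]1OC`: C6-C8 forms, N7-C4 forms, and the substituted carbon ends up at nitrogen, as in `CCC(=O)N1[C@H](OC)CCN1C`. The other pairing is `CCC(=O)[N-:7][N+:1](C)=[CH2:6].CO[CH:4]=[CH2:8]>>CCC(=O)[N:7]1[N:1](C)[CH2:6][C@@H:4](OC)[CH2:8]1`: C6-C4 forms, N7-C8 forms, and the substituted carbon ends up at carbon, as in `CCC(=O)N1C[C@H](OC)CN1C`. Each pairing comes in an endo form and an exo form, which makes four paths.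

From the structures alone, the forecaster reasoned that the methoxy group would push electron density onto C8. It reasoned that the empty orbital of the dipole would be largest at C6, and that C8 would carry the largest share of the alkene's filled orbital. The forecaster expected that C6-C8 would form as the best orbital match, with C4 going to N7. Both paths with the substituted carbon at carbon should then have higher barriers than both paths with it at nitrogen. Within each pairing the exo path should have the lower barrier. The forecaster reasoned that the exo form would keep the methoxy group away from the methyl on N1 and the propionyl group on N7.

Unless the sentence names something else, read every energy as electronic energy at ωB97M-V/def2-TZVP on geometries from B3LYP-D3(BJ)/def2-SVP in the gas phase and every barrier as measured from the separated molecules. On the four barriers, the blind forecast that the barriers would rise in the order the exo substituted carbon at nitrogen path, the endo substituted carbon at nitrogen path, the exo substituted carbon at carbon path and the endo substituted carbon at carbon path does not hold: in rising order of the barrier in electronic energy above the separated molecules at ωB97M-V/def2-TZVP//B3LYP-D3(BJ)/def2-SVP in the gas phase: the endo substituted carbon at nitrogen path, 7.8 kcal/mol; the exo substituted carbon at nitrogen path, 11.5 kcal/mol; the endo substituted carbon at carbon path, 15.8 kcal/mol; the exo substituted carbon at carbon path, 18.7 kcal/mol.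

Across the four paths the calculation shows a range of 10.9 kcal/mol between the lowest and the highest value of the barrier in electronic energy above the separated molecules at ωB97M-V/def2-TZVP//B3LYP-D3(BJ)/def2-SVP in the gas phase in the series. Now the two paths at nitrogen, side by side: the barrier in electronic energy above the separated molecules at ωB97M-V/def2-TZVP//B3LYP-D3(BJ)/def2-SVP in the gas phase of the endo substituted carbon at nitrogen path lies 3.7 kcal/mol below that of the exo substituted carbon at nitrogen path, and the endo substituted carbon at nitrogen path is favoured over the exo substituted carbon at nitrogen path, of the paths computed.

Now the transition states themselves. Bond orders are Wiberg bond orders in the IAO basis, at B3LYP-D3(BJ)/def2-SVP. The transition state is early in all four paths. How far have the two new bonds come on each path?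

C6-C8 stands at 44% of its change in bond order at the transition state of the endo substituted carbon at nitrogen path, and N7-C4 stands at 19% of its change in bond order. C6-C8 is further along than N7-C4 at the transition state of the endo substituted carbon at nitrogen path. On the exo partner, C6-C8 stands at 36% of its change in bond order at the transition state of the exo substituted carbon at nitrogen path, and N7-C4 stands at 21% of its change in bond order.

The other pairing has different bonds to follow. C6-C4 stands at 43% of its change in bond order at the transition state of the endo substituted carbon at carbon path, and N7-C8 stands at 29% of its change in bond order. On its exo partner, C6-C4 stands at 40% of its change in bond order at the transition state of the exo substituted carbon at carbon path, and N7-C8 stands at 33% of its change in bond order.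

For the balance between the two forming bonds, in rising order of the synchronicity at the transition state: the endo substituted carbon at nitrogen path, 0.59; the exo substituted carbon at nitrogen path, 0.74; the endo substituted carbon at carbon path, 0.81; the exo substituted carbon at carbon path, 0.91. Now the mean for each pair of bonds. The two forming bonds have made 31% of their change in bond order on average at the transition state of the endo substituted carbon at nitrogen path, and the two forming bonds have made 29% of their change in bond order on average at the transition state of the exo substituted carbon at nitrogen path. Turning to the paths at carbon, the two forming bonds have made 36% of their change in bond order on average at the transition state of the endo substituted carbon at carbon path, and the two forming bonds have made 37% of their change in bond order on average at the transition state of the exo substituted carbon at carbon path.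

Does the mean share of bond change at the transition state go along with the barrier here?

Among the four paths, in every pair that differs in both, the lower barrier in electronic energy above the separated molecules at ωB97M-V/def2-TZVP//B3LYP-D3(BJ)/def2-SVP in the gas phase goes with the smaller mean share of their change in bond order that the two forming bonds have made at the transition state; in three further pairs the barrier differs though that share does not.

Now the reaction energies. For the four ring closures, in rising order of the reaction energy in electronic energy between the separate, relaxed molecules of the two sides at ωB97M-V/def2-TZVP//B3LYP-D3(BJ)/def2-SVP in the gas phase: the endo substituted carbon at nitrogen path, -51.9 kcal/mol, and the exo substituted carbon at nitrogen path, -51.9 kcal/mol, about the same; the endo substituted carbon at carbon path, -46.0 kcal/mol, and the exo substituted carbon at carbon path, -46.0 kcal/mol, about the same.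

Does the reaction energy go along with the barrier here?

Among the four paths, in every pair that differs in both, the lower barrier in electronic energy above the separated molecules at ωB97M-V/def2-TZVP//B3LYP-D3(BJ)/def2-SVP in the gas phase goes with the lower reaction energy between the separate, relaxed molecules of the two sides; in two further pairs the barrier differs though the reaction energy does not.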